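Here are the bonds to make and break, to be read by their atom labels in the reaction as drawn: `[CH3:3][OH:4].CC(C)(C)C/[CH:5]=[N:9]/C>>[CH2:3]=[O:4].CC(C)(C)C[CH2:5][NH:9]C`. As drawn, from left to right, this step is an uncatalysed transfer of two hydrogens from an alcohol to an imine. H3-C5 and H4-N9 have to be made; H3-C3 and O4-H4 have to be broken.

The alcohol is methanol, `[CH3:3][OH:4]`. C3 holds O4 and three hydrogens, and H3 is one of those three. O4 holds C3 and H4 and nothing else. The imine, `C/[N:9]=[CH:5]/CC(C)(C)C`, has its double bond between C5 and N9. C5 carries one hydrogen and a methylene group, and that methylene carries a tert-butyl group, which leaves the tert-butyl group one carbon removed from C5. N9 carries a methyl group and has no hydrogen of its own. Neither molecule has a ring, and neither has a formal charge.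

The hydrogen that comes off carbon is bound for carbon, and the hydrogen that comes off oxygen is bound for nitrogen: H3 leaves C3 and lands on C5, and H4 leaves O4 and lands on N9. The two unnamed hydrogens on C3 stay where they are, and so do the methyl group on N9 and the chain on C5. C3-O4 rises to a double bond and C5-N9 drops to a single bond. What comes out is formaldehyde, `[CH2:3]=[O:4]`, and the secondary amine `C[NH:9][CH2:5]CC(C)(C)C`, in which C5 now bears two hydrogens, the former H3 among them, and N9 bears the new hydrogen (the former H4) beside its methyl group.

The geometries come from B3LYP-D3(BJ)/def2-SVP; the barriers, electronic energies in the gas phase, count from the separated molecules. -5.9 kcal/mol: by so much this step's barrier moves from B3LYP/def2-SVP, 24.9 kcal/mol, to B3LYP-D3(BJ)/def2-SVP, 19.0 kcal/mol. Of its class 50 steps are computed alike: for them that move has a median of -6.8 kcal/mol, and eight of ten lie between -8.9 kcal/mol and -5.6 kcal/mol: this step lies inside that span. For a next step of this class computed alike: add the class's median to the barrier at B3LYP/def2-SVP and allow for 2.1 kcal/mol: in eight of ten or more of these steps the sum lay that near the barrier at B3LYP-D3(BJ)/def2-SVP. This step's own sum, 18.1 kcal/mol, misses its barrier at B3LYP-D3(BJ)/def2-SVP by 0.9 kcal/mol: within the allowance; with nothing added the two barriers lie 5.9 kcal/mol apart; this step is one of the 50 steps counted. B3LYP-D3(BJ)/def2-SVP puts this step's barrier too low: on the same geometries ωB97M-V/def2-TZVP gives 29.8 kcal/mol.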